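`c1cncc([C:1]([S:7][CH2:9][CH:2]=[CH2:6])=[CH2:8])c1`

Six atoms make up the ring in which the bonds change. Counting round from C1: C1, S7, C9, C2, C6, C8, and back to C1, with the gap between C8 and C6 as the spot where the ring closes. The reactant is `c1cncc([C:1]([S:7][CH2:9][CH:2]=[CH2:6])=[CH2:8])c1`. C1 carries the pyridine ring, is double-bonded to the methylene end C8, and is singly bonded to S7. S7 is joined through C9 to C2, and C2 is double-bonded to the methylene end C6.

Now walk round the ring. C8-C6 forms. S7-C9 breaks. C1-S7 rises to a double bond, and C9-C2 rises to a double bond. C8-C1 drops to a single bond, and C2-C6 drops to a single bond. The product is `c1cncc([C:1](=[S:7])[CH2:8][CH2:6][CH:2]=[CH2:9])c1`. Sulfur starts with two single bonds, to C1 and C9, and ends with one double bond to C1. C8 ends as a chain methylene between C1 and C6. C6 and C9 swap roles: C6 starts as the terminal methylene of the alkene and ends inside the chain, while C9 starts on sulfur and ends as the terminal methylene of the new alkene. The pyridine ring stays outside the six atoms, and none of its bonds changes. With labels throughout, the change is `c1cncc([C:1]([S:7][CH2:9][CH:2]=[CH2:6])=[CH2:8])c1>>c1cncc([C:1](=[S:7])[CH2:8][CH2:6][CH:2]=[CH2:9])c1`.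

Where is the fork, then? Nowhere in the bonds. Both paths start from this one reactant, lead to this one product and change the same six bonds. They go by two names, chair and boat, the two shapes of the six-atom ring at the transition state.

Questions for later me. How far have C8-C6 and S7-C9 come at each transition state? Do those two bonds keep pace on each path? How high is each barrier, and how large is the gap? What sets the two saddle points apart?

A note on wording: by bond order is meant the Wiberg bond order in the IAO basis, at B3LYP-D3(BJ)/def2-SVP.

Take the chair path: C8-C6 has made 46% of its change in bond order at the chair transition state, and S7-C9 has made 48% of its change in bond order. Do the breaking bond and the forming bond keep pace here? S7-C9 and C8-C6 are about equally far along at the chair transition state. The two forming and breaking bonds have made 47% of their change in bond order on average at the chair transition state, and the calculation has a synchronicity of 0.98 at the chair transition state.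

The same two bonds on the boat path: C8-C6 has made 41% of its change in bond order at the boat transition state, and S7-C9 has made 57% of its change in bond order. The two forming and breaking bonds have made 49% of their change in bond order on average, and the optimised structure has a synchronicity of 0.83 at the boat transition state.

Now the heights. What follows is electronic energy at ωB97M-V/def2-TZVP on geometries from B3LYP-D3(BJ)/def2-SVP in the gas phase wherever nothing else is named, with each barrier counted from the reactant at its lowest located minimum.

Side by side, from the chair path to the boat path the barrier in electronic energy above the reactant at its lowest located minimum at ωB97M-V/def2-TZVP//B3LYP-D3(BJ)/def2-SVP in the gas phase goes up by 6.1 kcal/mol, from 25.6 kcal/mol to 31.7 kcal/mol. On the fork itself, the chair path is favoured over the boat path, of the paths computed.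

And the reaction energy on each path? The reaction energy in electronic energy between the separate, relaxed molecules of the two sides at ωB97M-V/def2-TZVP//B3LYP-D3(BJ)/def2-SVP in the gas phase on the chair path, -2.6 kcal/mol, and that on the boat path, -1.8 kcal/mol, are about the same.

On to what sets the two transition states apart. How far has the pair of bonds come on each path? The mean share of their change in bond order that the two forming and breaking bonds have made at the chair transition state, 47%, and that at the boat transition state, 49%, are about the same. The breaking bond gets its own line: the share of its change in bond order that S7-C9 has made at the boat transition state, 57%, is larger than that at the chair transition state, 48%. And the balance between the two bonds? The synchronicity at the chair transition state, 0.98, is larger than that at the boat transition state, 0.83. Where along the path do the saddle points sit? The transition state is central in both paths.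

How does the pair of barriers look at the level of the geometries? The barrier in electronic energy above the reactant at its lowest located minimum at B3LYP-D3(BJ)/def2-SVP in the gas phase on the boat path, 23.7 kcal/mol, is higher than that on the chair path, 19.0 kcal/mol.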